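For the step `C1CC1[CH2:4][OH:1].C1C[C:8](=[O:9])C1>>C1CC1[CH:4]=[O:1].C1C[CH:8]([OH:9])C1`, which bonds change between which atoms, and how does the computed barrier of this step stand within its class? The alcohol `[OH:1][CH2:4]C1CC1` carries its hydroxyl oxygen O1 on C4, and C4 is joined to a three-membered carbon ring. The ketone `[O:9]=[C:8]1CCC1` has its carbonyl group at C8, with O9 as the carbonyl oxygen, and C8 is a member of a four-membered carbon ring. As drawn, from left to right, this step is an uncatalysed transfer of two hydrogens from an alcohol to a carbonyl group. Besides O1 and the ring carbon, C4 bears two hydrogens, H4 and an unlabelled one, and O1 bears H1. C8 bears no hydrogen as drawn. H4 passes from C4 to C8: H4-C4 breaks and H4-C8 forms. H1 passes from O1 to O9: O1-H1 breaks and H1-O9 forms. C4-O1 rises to a double bond, and C8-O9 drops to a single bond. The products are the aldehyde `[O:1]=[CH:4]C1CC1`, with one hydrogen left on C4, and the alcohol `[OH:9][CH:8]1CCC1`, in which C8 carries the former H4 and O9 carries the former H1. The structures are the gas-phase ones throughout, and a solvent model is laid on them in single-point calculations; as its zero a barrier has the separated molecules; the barriers told here are electronic energies, all at B3LYP-D3(BJ)/def2-SVP. This step's barrier is 21.8 kcal/mol in the gas phase and 23.6 kcal/mol in a conductor-like polarizable continuum model of acetonitrile; that makes a shift of +1.8 kcal/mol. With 249 steps of this class counted, eight of ten shifts lie from +1.7 kcal/mol to +3.0 kcal/mol, around a median of +2.4 kcal/mol; this step, itself counted, lies within that span. If a further step of this class is in question, add 2.4 kcal/mol to the value in the gas phase, and the result estimates that step's barrier in the conductor-like model of acetonitrile, plus or minus 0.7 kcal/mol, the farthest that the span runs from its median; the margin takes up the spread of the shift: how near a continuum model comes to a real solvent is another matter. Worked through for this step, 21.8 kcal/mol plus 2.4 kcal/mol equals 24.2 kcal/mol, while the conductor-like model of acetonitrile gives 23.6 kcal/mol, so that 0.6 kcal/mol lies between the two, inside the margin; with nothing added the gap would be 1.8 kcal/mol. With the geometries unchanged, a better level, ωB97M-V/def2-TZVP, gives this step a gas-phase barrier of 30.5 kcal/mol.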